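Which bonds between the labelled atoms have to be made and broken in the step `O=[N+]([O-])c1ccc(-c2cccc(-[c:5]3[o:6][c:8](=O)[s:7][n:3]3)c2)cc1>>O=[C:8]=[O:6].O=[N+]([O-])c1ccc(-c2cccc([C:5]#[N+:3][S-:7])c2)cc1`, and what stands on each side of it?

The step drawn here, read from left to right, is a loss of carbon dioxide from a 1,3,4-oxathiazol-2-one to a nitrile sulfide.

Two bonds break, C5-O6 and S7-C8, and no pair of atoms that stands apart in the reactant is joined in the products. The reactant `O=[c:8]1[o:6][c:5](-c2cccc(-c3ccc([N+](=O)[O-])cc3)c2)[n:3][s:7]1` is one neutral molecule built around a five-membered ring of two carbons, one oxygen, one sulfur and one nitrogen. In that ring C5 is bonded to O6 and N3, C8 is bonded to O6 and S7, and S7 is bonded to N3. C8 also carries a carbonyl oxygen outside the ring, an atom without a label. C5 carries a benzene ring. That benzene ring bears, meta to C5, a second benzene ring, and the second ring has a nitro group para to the link between the two.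

The product side holds two neutral molecules. Carbon dioxide `O=[C:8]=[O:6]` is made up of C8, O6 and the carbonyl oxygen: C8-O6 rises to a double bond, and C8 has oxygen as its sole partner. The other product `O=[N+]([O-])c1ccc(-c2cccc([C:5]#[N+:3][S-:7])c2)cc1` ends in an open chain of C5, N3 and S7, with the benzene ring on C5. C5-N3 is drawn there as a triple bond. N3 has a formal positive charge, and S7, bonded to N3 alone, has a formal negative charge.

Reaction energies are differences between the separate, relaxed molecules of the two sides; electronic energies in the gas phase are used throughout; one set of geometries, optimised at B3LYP-D3(BJ)/def2-SVP, serves both levels.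

This step's reaction energy is 15.1 kcal/mol at B3LYP-D3(BJ)/def2-SVP and 12.0 kcal/mol at B3LYP-D3(BJ)/def2-TZVP, a shift of -3.1 kcal/mol.

Among the 261 steps counted for this class, shifts run from -3.2 kcal/mol to -2.2 kcal/mol in eight cases of ten, with a median of -2.9 kcal/mol; this step is among those counted and lies inside that span.

For a further step in this class, the reaction energy at B3LYP-D3(BJ)/def2-TZVP is estimated as the one at B3LYP-D3(BJ)/def2-SVP less 2.9 kcal/mol; 0.7 kcal/mol is the margin (how far that span reaches from its median); it is the shift's spread that the margin measures: how near either level comes to the true value is another matter.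

Applied to this step, the rule turns 15.1 kcal/mol into 12.2 kcal/mol (less 2.9 kcal/mol); the calculation at B3LYP-D3(BJ)/def2-TZVP has 12.0 kcal/mol, a gap of 0.2 kcal/mol, inside the margin. This step's reaction energy is better taken from ωB97M-V/def2-TZVP, which on the same geometries gives +22.4 kcal/mol.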